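`[CH2:8]=[N+:5]=[N-:7].c1coc([C:9]#[CH:6])n1>>c1coc([C:9]2=[CH:6][N:7]=[N:5][CH2:8]2)n1` and `[CH2:8]=[N+:5]=[N-:7].CC(=O)c1ccc([C:9]#[CH:6])cc1>>CC(=O)c1ccc([C:9]2=[CH:6][N:7]=[N:5][CH2:8]2)cc1`

The pair shown is made of two reactions of a single class: from left to right as drawn, a 1,3-dipolar cycloaddition of a diazo compound to an alkyne each time.

One group differs between the two reactions, the group on C9: an oxazol-2-yl ring in the oxazol-2-yl member, a 4-acetylphenyl group in the 4-acetylphenyl member. On the left-hand side of each reaction stand two molecules: the diazo compound, with its methylene carbon C8 joined to N5 and N5 joined to the terminal N7, and a terminal alkyne whose triple bond joins C9 and C6. On the right-hand side stands one molecule, with a five-membered ring of C9, C6, N7, N5 and C8. For both members the right-hand side has two bonds that the left-hand side lacks: C8-C9 and N7-C6. No bond between the labelled atoms is gone. C8-N5 drops to a single bond, and C9-C6 is a double bond on the right-hand side where the left-hand side has a triple bond. The changed group is bonded directly to C9 on both sides, so it stands on an atom whose bonds change. The oxazol-2-yl ring is attached through its carbon between the ring oxygen and the ring nitrogen. In the 4-acetylphenyl group, the acetyl part lies further off, para to the ring carbon bonded to C9.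

Lower means more negative or less positive, and a lower member is named only where the two differ by more than 1.0 kcal/mol; a reaction energy is, for both members, the difference between the separate, relaxed molecules of the two sides, left-hand side subtracted from right-hand side; structures are not part of the comparison: reactants and products are those of B3LYP-D3(BJ)/def2-SVP, and so are the harmonic frequencies; what is compared throughout is the reaction energy at B3LYP-D3(BJ)/def2-SVP in the gas phase; the zero-point-corrected energy of a molecule is its electronic energy together with what its harmonic vibrations hold at absolute zero.

The reaction energies in electronic energy are -60.2 kcal/mol (the oxazol-2-yl member) and -55.0 kcal/mol (the 4-acetylphenyl member): a difference of 5.2 kcal/mol, and the oxazol-2-yl member lies lower.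

Taken in the zero-point-corrected energy, the reaction energy is -54.7 kcal/mol in the oxazol-2-yl member's case and -49.5 kcal/mol in the 4-acetylphenyl member's; the two differ by 5.2 kcal/mol, with the oxazol-2-yl member the lower.

The difference, the 4-acetylphenyl member's reaction energy less the oxazol-2-yl member's, is itself a reaction energy: that of a formal exchange, the 4-acetylphenyl member's reaction run forwards and the oxazol-2-yl member's run backwards.

Between electronic energy and the zero-point-corrected energy the shifts in reaction energy are +5.5 kcal/mol for the oxazol-2-yl member, +5.5 kcal/mol for the 4-acetylphenyl member; the difference is +5.2 kcal/mol both times: unchanged to the tenth.

The count for this class covers 329 pairs built from 315 reactions: a reaction energy shifts by 4.7 kcal/mol in the median, a difference by 0.2 kcal/mol (sizes only); eight in ten differences change by 0.5 kcal/mol at most; 261 pairs can be ranked in electronic energy, and in the zero-point-corrected energy the ranking is unchanged in 257, reversed in none and lost, as too close, in 4; this pair is part of that count.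

Looking ahead to the next pair of this class, the difference in the zero-point-corrected energy can be put equal to the one in electronic energy, a rule that is off by 0.5 kcal/mol or less eight times out of ten; the ranking is kept in 257 of 261 ranked pairs; one reaction energy alone shifts by 4.7 kcal/mol in the median, at least double the 0.2 kcal/mol of a difference; the 0.5 kcal/mol reflects how the differences scatter, not how accurate the harmonic treatment is.

The rule holds exactly here: the difference is the same to the tenth at both settings; and the oxazol-2-yl member keeps the lower reaction energy from electronic energy to the zero-point-corrected energy.

How often such an estimate holds was counted on some computed cases of the class; for further cases it may hold less often.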